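Here is the problem as it is set. We are given the step `N[CH:5](O[C:2](O)=[O:9])[CH2:8][CH3:7]>>N[CH:5]1O[C:2]1(O)[OH:9].[CH2:7]=[CH2:8]`, in which the reactant `[CH3:7][CH2:8][CH:5](N)O[C:2](=[O:9])O` gives the products `N[CH:5]1O[C:2]1(O)[OH:9]` and `[CH2:7]=[CH2:8]`. How high is the barrier, and of C5-C2 and O9-H7, which is further along at the transition state? On the convention, energies are given in electronic energy at B3LYP-D3/TZVP in the gas phase, unless something else is named, and a barrier is counted from the reactant as the data set optimised it on its own. The energies are the RGD1 data set's own, at B3LYP-D3/TZVP; the set assigned the saddle point to this reaction with a trained classifier and reports no path followed from it at a DFT level; bond orders and charges are ours, at B3LYP-D3(BJ)/def2-SVP on the data set's geometries.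

We begin with what the drawing tells us. In the reactant, C5 carries the amino group, an oxygen that bridges to C2, and the two-carbon chain made of C8 and C7. C2 carries a hydroxyl group and the doubly bonded O9. H7 sits on C7, the terminal carbon of the chain. In the products, C5 and C2 and the bridging oxygen make a ring of three atoms, O9 carries the former H7, and C8 and C7 have left as the two-carbon alkene. We set the two pictures side by side and read off the changes. C5-C2 forms and O9-H7 forms. C5-C8 breaks and C7-H7 breaks. Alongside these, C8-C7 rises to a double bond, and C2-O9 drops to a single bond. The six reacting atoms C5, C2, O9, H7, C7 and C8 make a ring at the saddle point.

What height would one guess from the structures alone? The forecaster reasoned that the hydrogen leaves an unactivated methyl carbon, so that nothing should weaken its bond to carbon. It thought the breaking carbon-carbon bond an ordinary alkyl one. The forecaster argued that the new carbon-carbon bond would have to close a three-membered ring while the carbonyl group gives up its double bond. It reasoned that the amino group and the ester oxygen on C5 could steady some positive charge there, but that this would only moderate the cost. For the climb the calculation gives a 107.1 kcal/mol barrier in electronic energy at B3LYP-D3/TZVP in the gas phase (above the reactant as the data set optimised it on its own). On that height, the blind forecast of 65.0 kcal/mol for the barrier in electronic energy at B3LYP-D3/TZVP in the gas phase (above the reactant as the data set optimised it on its own) came out 42.1 kcal/mol too low. For the balance of the two sides the calculation gives a reaction energy of 65.5 kcal/mol in electronic energy at B3LYP-D3/TZVP in the gas phase (between the molecules of the two sides, each as the data set optimised it on its own). For the way back it gives a reverse barrier of 41.6 kcal/mol in electronic energy at B3LYP-D3/TZVP in the gas phase (above the separate products, each as the data set optimised it on its own).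

Now the hydrogen. The forecaster expected a fairly symmetric transfer, since it judged the two bonds to hydrogen to be of like strength. It expected the forming bond to oxygen to be the shorter of the two, because it thought that bond the shorter one at equilibrium. At the saddle point the calculation places O9-H7 at 1.37 Å at the transition state and C7-H7 at 1.27 Å. The guess that the bond to oxygen would be the shorter of the two did not hold. On the bond to oxygen, the forecast of 1.22 Å for O9-H7 came out 0.15 Å too short, which counts as a hit. On the bond to carbon, the forecast of 1.38 Å for C7-H7 came out 0.11 Å too long, which counts as a hit.

What remains is how far each bond has changed, and for that we need a yardstick: the bond orders are of Wiberg's kind, in the IAO basis and the charges are IAO charges, at B3LYP-D3(BJ)/def2-SVP on the data set's geometries. On the two forming bonds, C5-C2 stands at 63% of its change in bond order at the transition state, and O9-H7 stands at 37% of its change in bond order. On the two breaking bonds, C5-C8 stands at 70% of its change in bond order, and C7-H7 stands at 43% of its change in bond order. Setting the two forming bonds side by side, at the transition state, O9-H7 is less advanced than C5-C2. As for where the saddle point stands overall, on average the four forming and breaking bonds stand at 54% of their change in bond order at the transition state.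

In short: a barrier of 107.1 kcal/mol in electronic energy at B3LYP-D3/TZVP in the gas phase (above the reactant as the data set optimised it on its own); C5-C2 further along than O9-H7 at the transition state.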